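The nitrile imine `C[N-:5][N+:2]#[C:1]C(F)(F)F` carries a trifluoromethyl group on C1 and a methyl group on N5. N2 stands between these two atoms, joined to C1 by a triple bond and to N5 by a single bond, with a formal positive charge on N2 and a formal negative charge on N5. The alkyne `CCCC[C:3]#[CH:6]` is terminal: C3 bears a butyl chain, C6 bears a hydrogen, and a triple bond joins the two. The step as drawn is `C[N-:5][N+:2]#[C:1]C(F)(F)F.CCCC[C:3]#[CH:6]>>CCCC[c:3]1[c:1](C(F)(F)F)[n:2][n:5](C)[cH:6]1`. The step drawn here, read from left to right, is a 1,3-dipolar cycloaddition of a nitrile imine to an alkyne. Two bonds form: C1-C3 joins the carbon bearing the trifluoromethyl group to the carbon bearing the butyl chain, and N5-C6 joins the nitrogen bearing the methyl group to the terminal carbon of the alkyne. At the saddle point the reacting atoms form a ring of five atoms. C1-N2 and C3-C6, both drawn triple in the reactants, are ring bonds of the product, a pyrazole whose new ring carries no formal charge. Barriers from the separated molecules, in electronic energy, in the gas phase, on geometries optimised at B3LYP-D3(BJ)/def2-SVP. From M06-2X/def2-TZVP to ωB97M-V/def2-TZVP this step's barrier goes from 10.8 kcal/mol to 8.9 kcal/mol: by -1.9 kcal/mol. Among the 112 steps of its class computed alike the median move is -1.5 kcal/mol; between -2.1 kcal/mol and -1.1 kcal/mol lie eight of ten: this step lies inside that span. For a next step of this class computed alike: add the class's median to the barrier at M06-2X/def2-TZVP and allow for 0.6 kcal/mol: in eight of ten or more of these steps the sum lay that near the barrier at ωB97M-V/def2-TZVP. Taken as it is, this step's barrier at M06-2X/def2-TZVP misses the one at ωB97M-V/def2-TZVP by 1.9 kcal/mol; the class's median added gives a sum of 9.3 kcal/mol, 0.4 kcal/mol away: within the allowance. None of the 112 steps counted is this step.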